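On seeing the two structures, the forecaster thought of a thermal ene reaction in which an alkyne takes the hydrogen. The drawn structures are `[CH3:8][C:4]#[CH:1]` and `[CH:6]#[CH:7]`, and the product is `[CH2:6]=[CH:7][CH:1]=[C:4]=[CH2:8]`. Partner A is `[CH:1]#[C:4][CH3:8]`, which bears C1, C4, C8 and H8, and partner B is `[CH:6]#[CH:7]`, which bears C6 and C7. The changes can be read off the drawing. H8 leaves the methyl carbon as C8-H8 breaks. The hydrogen arrives on the two-carbon molecule as C6-H8 forms. The carbon skeletons are joined as C1-C7 forms. The reacting atoms C1, C4, C8, H8, C6 and C7 close a ring of six atoms at the transition state. In the product C4 stands in the middle of two cumulated double bonds, and C6 and C7 share a double bond.

The forecaster reasoned that nothing in either molecule would ease this event. It reasoned that the hydrogen acceptor carries no substituent that could help it, and that the hydrogen donor has no heteroatom or conjugation that could steady any developing separation of charge. The forecaster argued that a strong bond from carbon to hydrogen would have to be given up while two linear triple bonds would have to bend. On these considerations the forecaster expected a barrier above that of a simple cycloaddition between like molecules. For the geometry, the forecaster pictured the hydrogen roughly midway between the carbon it leaves and the carbon it reaches, so that C6-H8 would be a stretched but recognisable bond. The forecaster thought that the carbon-carbon contact would still be long at that point. The forecaster judged that a cyclic array of six electrons should leave the bonds about evenly divided between made and unmade, and it thought the transition state should therefore be central.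

The geometry comes before the energy. The calculation gives C6-H8 at 1.65 Å and C1-C7 at 2.07 Å and C8-H8 at 1.21 Å at the transition state. For reference, the calculation gives a C8-H8 distance of 1.10 Å at the reactant end of the path. At the other end it gives a C6-H8 distance of 1.09 Å at the product end of the path and a C1-C7 distance of 1.47 Å. How far has each bond changed at the saddle point? On the meaning of the terms, the bond orders are of Wiberg's kind, in the IAO basis and the charges are IAO charges, at B3LYP-D3(BJ)/def2-SVP. The calculation finds that C6-H8 has covered 26% of the way to its product bond order at the transition state, and that C8-H8 has covered 28% of the way to its product bond order. For the carbon-carbon contact, C1-C7 has covered 36% of the way to its product bond order. Over all of them, the three forming and breaking bonds have made 30% of their change in bond order on average. As for the course of the path, the path has a single stage.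

What does it cost to bring the two molecules into this arrangement? For the energies, what follows is electronic energy at ωB97M-V/def2-TZVP on geometries from B3LYP-D3(BJ)/def2-SVP in the gas phase wherever nothing else is named, with each barrier counted from the separated molecules. The bending and stretching is split by the calculation between the two molecules: the electronic distortion energy of partner A at B3LYP-D3(BJ)/def2-SVP in the gas phase, 23.0 kcal/mol, is larger than that of partner B, 14.6 kcal/mol. Against this cost the calculation sets an electronic interaction energy of -11.2 kcal/mol between the two distorted partners at the transition state at B3LYP-D3(BJ)/def2-SVP in the gas phase. The exchange of charge between the molecules goes one way: partner A has given up 0.07 e of charge at the transition state. The climb itself comes out of the calculation as a barrier of 34.4 kcal/mol in electronic energy above the separated molecules at ωB97M-V/def2-TZVP//B3LYP-D3(BJ)/def2-SVP in the gas phase.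

The guesses can now be taken one at a time. On the height of the climb, the blind forecast of 38.0 kcal/mol for the barrier in electronic energy above the separated molecules at ωB97M-V/def2-TZVP//B3LYP-D3(BJ)/def2-SVP in the gas phase came out 3.6 kcal/mol too high. On the bond that receives the hydrogen, the blind forecast of 1.45 Å for C6-H8 at the transition state came out 0.20 Å too short. On the contact between the two carbon skeletons, the forecast of 2.20 Å for C1-C7 came out 0.13 Å too long, which counts as a hit. On the place of the saddle point along the path, the blind forecast that the transition state would be central does not hold: the transition state is early.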